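Notes on what sits at the reacting atoms, read straight off the drawing: `C[C@H](OC(F)(F)F)[CH:6]=[O+:1][BH3-:3]>>C[C@H](OC(F)(F)F)[CH2:6][O:1][BH2:3]`. C6 carries one hydrogen of its own, a double bond to O1 and a single bond to an unlabelled carbon. That neighbouring carbon is a stereocentre bearing a methyl group, a hydrogen and a trifluoromethoxy group, whose oxygen joins it to a trifluoromethyl group. O1 carries the formal plus charge and has B3 as its other neighbour. B3 carries the formal minus charge and three hydrogens, one of them the named H3. The step drawn here, read from left to right, is a hydride shift from boron to carbon in the Lewis adduct of a borane and a carbonyl compound.

Now the bookkeeping for the step. Reactant and product are each a single molecule, and no atom enters or leaves. The hydrogen H3 is the atom that moves: the bond H3-C6 forms and the bond B3-H3 breaks. B3 and C6 are both bonded to O1, so H3 passes between the two neighbours of O1 and ends up on the carbon. The bond C6-O1 drops to a single bond. The bond B3-O1 is drawn single on both sides.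

Going through the product side atom by atom: C6 carries two hydrogens, the former H3 and the one it had on the reactant side, and it is now a methylene group between O1 and the stereocentre. O1 has two single bonds, one to C6 and one to B3, and its formal plus charge is gone. B3 has O1 and two hydrogens, and its formal minus charge is gone as well, so the product is drawn with no formal charges at all. The two formal charges of the reactant sit on O1 and B3, the atoms bonded to each other.

The rest of the molecule stands the same on both sides of the arrow. The stereocentre next to C6 has the same drawn configuration in reactant and product, and it keeps its methyl group and its trifluoromethoxy group. Those groups stay one carbon away from C6 throughout, and none of their bonds changes as drawn.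

At B3LYP-D3(BJ)/def2-SVP in the gas phase: electronic energies, counted from the minimum at the reactant end of the path; a bond's progress is the share made of its change in Wiberg bond order between the path's two ends. The barrier comes to 14.3 kcal/mol, the reaction energy to -42.8 kcal/mol. At the saddle point H3-C6 measures 2.09 Å (bond order 0.06) and B3-H3 measures 1.24 Å (bond order 0.88). At the saddle point the two forming and breaking bonds have come 8% of their way on the mean; its class, 238 steps computed alike, has a median of 9%, with eight of ten from 5% to 13%: this step lies inside that span. Halved at the median of their reaction energies, -37.7 kcal/mol, these steps show a median of 11% at the saddle points of the more downhill half and of 8% in the other half: 3 points apart, the more downhill half the further along, but step by step the tie is weak (a correlation of -0.25 between reaction energy and progress; short of -0.50): in this class the two halves do not part clearly; this step is of the more downhill half. Beside two other classes computed alike, from the most downhill on, each with its median reaction energy and the median of how far the bonds have come at its saddle points: this step's class, 238 steps: -37.7 kcal/mol, 9%; a [2+2] cycloaddition of two ketenes to a cyclobutane-1,3-dione, 37 steps: -27.5 kcal/mol, 39%; a loss of dihydrogen from a cyclohexa-1,4-diene to an arene, 113 steps: -2.4 kcal/mol, 48%. Eight of ten or more of the steps of this step's class keep within 4 points of its median; allow for as much on a next step of the class.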